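Let us put the reactant on the board, `CC(C)[C:4](=O)[NH:3][CH3:8]`, and read what surrounds the reacting atoms. N3 sits between two carbons. On one side is the carbonyl carbon C4, which carries the oxygen and an isopropyl group. On the other side is the methyl carbon C8, which holds H8 along with two further hydrogens. N3 also carries a hydrogen of its own.

Now the product, `CC(C)[C:4](=O)[NH2+:3][CH2-:8]`. H8 has left C8 and sits on N3. In bond terms, C8-H8 breaks and N3-H8 forms, and the two atoms involved are direct neighbours. As drawn, N3 ends up with two hydrogens and a positive formal charge, while C8 keeps two hydrogens and a negative formal charge. The isopropyl group and the carbonyl oxygen are drawn the same on both sides of the arrow.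

What do we want to know about this step? How high is the saddle point for moving H8 from C8 to its neighbour N3? How does the charge-separated product stand against the amide in energy? And how does each answer depend on the level at which we ask?

Before any energy goes on the board we fix our convention: energies are given in electronic energy at B3LYP-D3(BJ)/def2-SVP in the gas phase, unless something else is named, and a barrier is counted from the minimum at the reactant end of the path. The saddle point and both minima are optimised at that same level. For the shift of H8 the calculation finds a 99.1 kcal/mol barrier in electronic energy above the minimum at the reactant end of the path at B3LYP-D3(BJ)/def2-SVP in the gas phase. For the product we write a reaction energy of 79.5 kcal/mol in electronic energy between the minima at the two ends of the path at B3LYP-D3(BJ)/def2-SVP in the gas phase.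

Now we keep those structures and change the level, one name at a time. We begin by leaving out the dispersion correction, which gives a 99.5 kcal/mol barrier in electronic energy above the minimum at the reactant end of the path at B3LYP/def2-SVP//B3LYP-D3(BJ)/def2-SVP in the gas phase. On that term itself, at B3LYP-D3(BJ)/def2-SVP, in electronic energy, the D3(BJ) dispersion term moves the barrier, counted from the minimum at the reactant end of the path, by 0.5 kcal/mol, which counts as about the same.

Next on our list we have a 98.6 kcal/mol barrier in electronic energy above the minimum at the reactant end of the path at M06-2X/def2-TZVP//B3LYP-D3(BJ)/def2-SVP in the gas phase, and beside it we note a reaction energy of 78.0 kcal/mol in electronic energy between the minima at the two ends of the path at M06-2X/def2-TZVP//B3LYP-D3(BJ)/def2-SVP in the gas phase. Set against our starting number, in electronic energy in the gas phase, the change from B3LYP-D3(BJ)/def2-SVP to M06-2X/def2-TZVP//B3LYP-D3(BJ)/def2-SVP moves the barrier, counted from the minimum at the reactant end of the path, by 0.5 kcal/mol, which counts as about the same.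

The remaining single point yields a 96.5 kcal/mol barrier in electronic energy above the minimum at the reactant end of the path at ωB97M-V/def2-TZVP//B3LYP-D3(BJ)/def2-SVP in the gas phase, along with a reaction energy of 77.6 kcal/mol in electronic energy between the minima at the two ends of the path at ωB97M-V/def2-TZVP//B3LYP-D3(BJ)/def2-SVP in the gas phase. For the comparison with the geometry's own level, in electronic energy in the gas phase, the change from B3LYP-D3(BJ)/def2-SVP to ωB97M-V/def2-TZVP//B3LYP-D3(BJ)/def2-SVP lowers the barrier, counted from the minimum at the reactant end of the path, by 2.6 kcal/mol.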